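`O=c1o[cH:1][cH:8][cH:2][cH:5]1.CC/[CH:4]=[CH:7]/[N+](=O)[O-]>>CC[C@H:4]1[C@H:1]2OC(=O)[C@H:5]([CH:2]=[CH:8]2)[C@@H:7]1[N+](=O)[O-]`

`O=c1o[cH:1][cH:8][cH:2][cH:5]1.O=[N+]([O-])/[CH:7]=[CH:4]/C(F)(F)F>>O=C1O[C@@H:1]2[CH:8]=[CH:2][C@H:5]1[C@@H:7]([N+](=O)[O-])[C@@H:4]2C(F)(F)F`

The two reactions drawn here belong to one class: read from left to right, each is a Diels-Alder reaction of a 2-pyrone with an alkene.

The ethyl member and the trifluoromethyl member start from the same pyrone, a six-membered ring of five carbons and one oxygen. Going round the ring from that oxygen, the atoms are C1, C8, C2 and C5, then a carbonyl carbon that closes the ring back to the oxygen. C1 and C5 are the two ends of the diene. The partner in each member is an open-chain alkene with its double bond between C4 and C7, and C7 carries a nitro group in both.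

The bond changes as drawn are the same for both members. Two bonds form, C5-C7 and C1-C4, and no bond breaks. C7-C4 drops to a single bond. C5-C2 and C8-C1 each drop to a single bond, and C2-C8 rises to a double bond.

One group is changed: the substituent on C4, which is an ethyl group in the ethyl member and a trifluoromethyl group in the trifluoromethyl member. It sits directly on a reacting atom, one of the two alkene carbons that take a new bond.

Each product is a bridged bicycle. A new six-membered carbon ring runs through C1, C8, C2, C5, C7 and C4, with its one double bond between C2 and C8. The carbonyl carbon and the ring oxygen stay on as a two-atom lactone bridge linking C5 and C1.

For either member a barrier is the height above the separated molecules; at 1.0 kcal/mol or less a gap counts as too close to call; both kinds of energy rest on the geometries computed at B3LYP-D3(BJ)/def2-SVP, and the harmonic frequencies are computed there too; all barriers here come from one level, B3LYP-D3(BJ)/def2-SVP, in the gas phase; 298.15 K and 1 atm, ideal gas, are the conditions of the free energies; two freely moving molecules have become one body at the saddle point, which trades translation and rotation for vibration, and the free energy counts this trade where the electronic energy does not.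

In electronic energy the barrier is 14.1 kcal/mol for the ethyl member and 10.3 kcal/mol for the trifluoromethyl member; the gap is 3.8 kcal/mol, and the lower barrier is the trifluoromethyl member's.

In free energy, the ethyl member has a barrier of 29.4 kcal/mol and the trifluoromethyl member one of 26.2 kcal/mol; between the two lies a gap of 3.2 kcal/mol, the trifluoromethyl member being the lower.

The ethyl member's barrier moves by +15.3 kcal/mol from electronic energy to free energy, the trifluoromethyl member's by +15.9 kcal/mol; with its sign, as the trifluoromethyl member's barrier less the ethyl member's, the gap reads -3.8 kcal/mol and then -3.2 kcal/mol: a move of 0.6 kcal/mol.

Over 183 counted pairs, made of 132 reactions of this class, by size, the median move is 15.0 kcal/mol for a barrier and 0.4 kcal/mol for a gap, and eight gaps of ten move by 0.7 kcal/mol or less; among the 132 pairs with a called gap in electronic energy the order is the same in free energy for 119, the other way round for 1 and too close to call for 12; this pair is among those counted.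

If a further pair of this class is in question, the gap in free energy is usually found within 0.7 kcal/mol of the gap in electronic energy; against a gap's 0.4 kcal/mol, a barrier's own median move is 15.0 kcal/mol: twice as much or more; what is counted is what the change of the kind of energy does to a pair's gap, not the error of the harmonic treatment.

This pair's own move of the gap, 0.6 kcal/mol, lies within the 0.7 kcal/mol that covers eight cases of ten; the pair's order holds: the trifluoromethyl member has the lower barrier in electronic energy and in free energy.

How often such an estimate holds was counted on some computed cases of the class; for further cases it may hold less often.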